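Bonds to make and break, labels as in `CC(C)[S@@:4](=O)[O:1][C:7](C)(C)[C:2]#[CH:6]>>CC(C)[S@:4](=O)([CH:6]=[C:2]=[C:7](C)C)=[O:1]`: C6-S4 forms, C7-O1 breaks.

The step drawn here, read from left to right, is a [2,3] rearrangement of a propargyl sulfinate to an allenyl sulfone.

Notes on the left side: the sulfur S4 carries an isopropyl group, one doubly bonded oxygen with no label, and the singly bonded O1, which gives S4 three bonded neighbours. O1 links S4 to C7. C7 bears two methyl groups and the alkyne carbon C2. C2 is triply bonded to C6, the end of the chain, which carries one hydrogen.

Right side: a sulfone, with four neighbours on S4: the isopropyl group, two doubly bonded oxygens, of which O1 is one, and the new partner C6. C6 has one hydrogen and is double-bonded to C2, and C2 is double-bonded to C7, which bears two methyl groups. That chain of C6, C2 and C7 is the allene.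

Drawn bond by bond, C2-C7 is single on the left and double on the right. C6-C2 is triple on the left and double on the right. O1-S4 is single on the left and double on the right. At the transition state the reacting atoms form a ring of five atoms: S4, O1, C7, C2 and C6.

Reaction energies are differences between the reactant and the product, each at its lowest located minimum; one set of geometries, optimised at B3LYP-D3(BJ)/def2-SVP, serves both levels; electronic energies in the gas phase are used throughout.

From M06-2X/def2-TZVP to ωB97M-V/def2-TZVP this step's reaction energy goes from -11.7 kcal/mol to -13.6 kcal/mol: a shift of -1.9 kcal/mol.

Among the 78 steps counted for this class, shifts run from -3.6 kcal/mol to -2.5 kcal/mol in eight cases of ten, with a median of -3.1 kcal/mol; this step, one of those counted, lies over that span.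

With a further step of this class in hand, the class's rule gives its reaction energy at ωB97M-V/def2-TZVP as the one at M06-2X/def2-TZVP less 3.1 kcal/mol, allowing 0.6 kcal/mol, as far as that span reaches from the median; that margin is on the change of level alone.

This step by the rule: -11.7 kcal/mol less 3.1 kcal/mol comes to -14.8 kcal/mol; the calculation at ωB97M-V/def2-TZVP has -13.6 kcal/mol; 1.2 kcal/mol apart, outside the margin.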